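`c1coc([CH2:9][OH:1])n1.COC[N:7]=[CH2:3]`

A student asks: what does swapping the oxazol-2-yl group on C9 for a 2-fluorophenyl group do to the barrier of this hydrogen transfer?

Take the groups as drawn in the oxazol-2-yl member, `c1coc([CH2:9][OH:1])n1.COC[N:7]=[CH2:3]>>c1coc([CH:9]=[O:1])n1.COC[NH:7][CH3:3]`. C9 bears O1, H9 and the ring, and O1 bears H1. The ring is bound to C9 through the ring carbon that stands between the ring oxygen and the ring nitrogen. The partner `[CH2:3]=[N:7]COC` has a double bond between N7 and C3. In the other member the alcohol is `[OH:1][CH2:9]c1ccccc1F`, with the fluorine on the ring carbon next to the one bound to C9. The partner stays the same.

Both drawings ask for the same bonds: H9-C9 breaks and H9-C3 forms, while O1-H1 breaks and H1-N7 forms. C9-O1 rises to a double bond and C3-N7 drops to a single bond. The one change is the group on C9, an atom that loses a bond.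

From these structures the forecaster reasoned that C9 should take on partial positive character in the transition state. It thought groups that pull density away from C9 would make the transfer harder. The forecaster judged the 2-fluorophenyl ring a decent stabilizer of that charge. The forecaster judged the oxazol-2-yl group strongly withdrawing, with very little stabilization to offer. It concluded that the 2-fluorophenyl member should have the lower barrier, and it guessed a size for the gap.

For the energies, unless the sentence names something else, read every energy as electronic energy at ωB97M-V/def2-TZVP on geometries from B3LYP-D3(BJ)/def2-SVP in the gas phase and every barrier as measured from the separated molecules. On the ordering of the two members, the blind forecast that the 2-fluorophenyl member would have the lower barrier holds: the barrier in electronic energy above the separated molecules at ωB97M-V/def2-TZVP//B3LYP-D3(BJ)/def2-SVP in the gas phase for the oxazol-2-yl member, 30.0 kcal/mol, is higher than that for the 2-fluorophenyl member, 25.4 kcal/mol. The blind forecast of 2.0 kcal/mol for the gap by which the 2-fluorophenyl member would lie below the other, both barriers taken in electronic energy above the separated molecules at ωB97M-V/def2-TZVP//B3LYP-D3(BJ)/def2-SVP in the gas phase, came out 2.6 kcal/mol too small. Set side by side, the barrier in electronic energy above the separated molecules at ωB97M-V/def2-TZVP//B3LYP-D3(BJ)/def2-SVP in the gas phase of the oxazol-2-yl member lies 4.6 kcal/mol above that of the 2-fluorophenyl member.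

Now look inside each transition state, bond by bond. The bond orders are of Wiberg's kind, in the IAO basis, at B3LYP-D3(BJ)/def2-SVP. The calculation finds 1.54 Å for H9-C3 and 1.16 Å for H1-N7 and 1.27 Å for H9-C9 and 1.34 Å for O1-H1 at the transition state of the oxazol-2-yl member. Beside these stand 1.50 Å for H9-C3 and 1.19 Å for H1-N7 and 1.28 Å for H9-C9 and 1.29 Å for O1-H1 at the transition state of the 2-fluorophenyl member.

Begin at C9, the atom that carries the group, and then go round the ring of moving atoms. The two members are about the same in the H1-N7 distance, the H9-C9 distance, the share of its change in bond order that H9-C3 has made, the share of its change in bond order that H1-N7 has made, the share of its change in bond order that H9-C9 has made and the share of its change in bond order that O1-H1 has made, all at the transition state. The bond that H9 makes to the partner comes next: H9-C3 at the transition state of the 2-fluorophenyl member, 1.50 Å, is shorter than that bond at the transition state of the oxazol-2-yl member, 1.54 Å. On the oxygen side, O1-H1 at the transition state of the 2-fluorophenyl member, 1.29 Å, is shorter than that bond at the transition state of the oxazol-2-yl member, 1.34 Å.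

How do the bonds stand against each other within one member? At the transition state of the oxazol-2-yl member, O1-H1 and H1-N7 are about equally far along, and at the transition state of the oxazol-2-yl member, H1-N7 is further along than H9-C9. H9-C9 and H9-C3 are about equally far along at the transition state of the oxazol-2-yl member. Turning to the fluorinated ring, at the transition state of the 2-fluorophenyl member, O1-H1 and H1-N7 are about equally far along, and H1-N7 is further along than H9-C9 at the transition state of the 2-fluorophenyl member. H9-C9 and H9-C3 are about equally far along at the transition state of the 2-fluorophenyl member. As for the position along the path, the transition state is central in both members.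

Where does the step end? The reaction energy in electronic energy between the separate, relaxed molecules of the two sides at ωB97M-V/def2-TZVP//B3LYP-D3(BJ)/def2-SVP in the gas phase for the oxazol-2-yl member, -7.1 kcal/mol, is higher than that for the 2-fluorophenyl member, -11.8 kcal/mol.

There is a second pair of barriers to look at. The barrier in electronic energy above the separated molecules at B3LYP-D3(BJ)/def2-SVP in the gas phase for the oxazol-2-yl member, 17.3 kcal/mol, is higher than that for the 2-fluorophenyl member, 13.7 kcal/mol.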